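Student: What has to happen to get across `Cc1cc[c:9]([O:6]/[CH:5]=[N:2]/C)nc1>>Cc1cc[c:9]([N:2](C)[CH:5]=[O:6])nc1`, and how high is the barrier?

Tutor: Start with the bonds. C9-N2 forms and C9-O6 breaks, so the ring carbon C9 trades its oxygen for a nitrogen. In the drawn structures, O6-C5 rises to a double bond and C5-N2 drops to a single bond.

Now read the rest of the structures. On the left, C9 belongs to a six-membered ring, and the ring nitrogen is bonded to it. Another ring carbon carries a methyl group. O6 links C9 to C5, C5 carries one hydrogen, and N2 carries a methyl group of its own. On the right, N2 has three partners: C9, C5 and that methyl group. C5 keeps its hydrogen and remains bonded to both O6 and N2.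

The step drawn here, read from left to right, is a Chapman rearrangement.

The drawings name the atoms, but they hold no energies, and three questions stay open. How much energy does it take to reach the saddle point? What separates the two sides? How far do those numbers differ from level to level?

For these we turn to the calculation. The saddle point and the minima on both sides were optimised at B3LYP-D3(BJ)/def2-SVP in the gas phase, and each other level here is a single point on those optimised structures. For the energies, barriers are counted from the reactant at its lowest located minimum; unless something else is named they are given in electronic energy, in the gas phase, at B3LYP-D3(BJ)/def2-SVP.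

The climb to the saddle point is a barrier in electronic energy above the reactant at its lowest located minimum at B3LYP-D3(BJ)/def2-SVP in the gas phase that comes to 40.7 kcal/mol. Between the two sides the calculation shows a -24.0 kcal/mol reaction energy in electronic energy between the separate, relaxed molecules of the two sides at B3LYP-D3(BJ)/def2-SVP in the gas phase.

Now take M06-2X/6-311+G(d,p). Applied to the structures in hand, it yields a barrier in electronic energy above the reactant at its lowest located minimum at M06-2X/6-311+G(d,p)//B3LYP-D3(BJ)/def2-SVP in the gas phase that comes to 43.3 kcal/mol. Set against B3LYP-D3(BJ)/def2-SVP, M06-2X/6-311+G(d,p)//B3LYP-D3(BJ)/def2-SVP raises the barrier, counted from the reactant at its lowest located minimum, by 2.6 kcal/mol, both in electronic energy in the gas phase. For the two sides it gives a -22.7 kcal/mol reaction energy in electronic energy between the separate, relaxed molecules of the two sides at M06-2X/6-311+G(d,p)//B3LYP-D3(BJ)/def2-SVP in the gas phase.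

That leaves ωB97M-V/def2-TZVP. Its climb to the saddle point is a barrier in electronic energy above the reactant at its lowest located minimum at ωB97M-V/def2-TZVP//B3LYP-D3(BJ)/def2-SVP in the gas phase that comes to 40.7 kcal/mol. For the two sides it gives a -22.1 kcal/mol reaction energy in electronic energy between the separate, relaxed molecules of the two sides at ωB97M-V/def2-TZVP//B3LYP-D3(BJ)/def2-SVP in the gas phase. Set against B3LYP-D3(BJ)/def2-SVP, ωB97M-V/def2-TZVP//B3LYP-D3(BJ)/def2-SVP moves the barrier, counted from the reactant at its lowest located minimum, by 0.0 kcal/mol, which counts as about the same, both in electronic energy in the gas phase.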